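Start with what sits where on the two partners, `[N-:8]=[N+:3]=[O:5]` and `COc1cccc([C:2]#[CH:1])c1`. The three-atom partner has oxygen O5 at one end, nitrogen N8 at the other and N3 between them; N3 carries the plus charge and N8 the minus charge. The alkyne has two quite different carbons. C1 carries a hydrogen. C2 carries the aryl ring, and that ring has a methoxy group in the meta position.

Put the two ends of the three-atom partner onto the two alkyne carbons and a five-membered ring closes. There are two ways to do that, and they give two different ring isomers. For anyone holding a terminal alkyne, the question is plain: where does the aryl group land?

The paths take their names from that question. On the substituted carbon at nitrogen path, `[N-:8]=[N+:3]=[O:5].COc1cccc([C:2]#[CH:1])c1>>COc1cccc(-[c:2]2[n:8][n:3][o:5][cH:1]2)c1`, O5-C1 forms and N8-C2 forms. The carbon with the aryl ring ends up bonded to nitrogen in `COc1cccc(-c2conn2)c1`, and the carbon with the hydrogen ends up bonded to oxygen. On the substituted carbon at oxygen path, `[N-:8]=[N+:3]=[O:5].COc1cccc([C:2]#[CH:1])c1>>COc1cccc(-[c:2]2[o:5][n:3][n:8][cH:1]2)c1`, O5-C2 forms and N8-C1 forms. The carbon with the aryl ring ends up bonded to oxygen in `COc1cccc(-[c:2]2[cH:1][n:8][n:3][o:5]2)c1`, and the carbon with the hydrogen ends up bonded to nitrogen. Each path makes two new bonds, and the ring holds the same five atoms each time: C1, C2, N8, N3 and O5. All that differs is which end meets which carbon.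

Here a forecaster guessed blind, from the structures alone. The forecaster reasoned that the meta methoxy group could not donate into the triple bond. The alkyne should then behave like a plain aryl acetylene. The forecaster reasoned that the filled orbital of the alkyne would meet the empty orbital of the three-atom partner. N8 should be the end that attacks, and it should go for C1. The forecaster thought that C2 would then carry a partial positive charge and that the aryl ring would stabilise it. On the other path that charge would sit on bare C1 with nothing to stabilise it. The forecaster argued that O5 was the poorer bond former and that placing it on C2 would cost little. The forecaster expected that the substituted carbon at oxygen path would have the lower barrier, and it guessed a size for the gap as well.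

What follows is electronic energy at ωB97M-V/def2-TZVP on geometries from B3LYP-D3(BJ)/def2-SVP in the gas phase, with each barrier counted from the separated molecules, wherever nothing else is named. The blind forecast that the substituted carbon at oxygen path would have the lower barrier holds: the barrier in electronic energy above the separated molecules at ωB97M-V/def2-TZVP//B3LYP-D3(BJ)/def2-SVP in the gas phase on the substituted carbon at nitrogen path, 30.0 kcal/mol, is higher than that on the substituted carbon at oxygen path, 28.7 kcal/mol. On the size of the gap, the blind forecast of 2.0 kcal/mol for the gap by which the substituted carbon at oxygen path would lie below the other, both barriers taken in electronic energy above the separated molecules at ωB97M-V/def2-TZVP//B3LYP-D3(BJ)/def2-SVP in the gas phase, came out 0.7 kcal/mol too large, which counts as a hit.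

Now to the transition states, one path at a time, where the reacting atoms form a ring of five atoms. Bond orders are Wiberg bond orders in the IAO basis, at B3LYP-D3(BJ)/def2-SVP.

Take the substituted carbon at nitrogen path. The optimised structure shows O5-C1 at 2.10 Å and N8-C2 at 2.08 Å at the transition state of the substituted carbon at nitrogen path. O5-C1 stands at 25% of its change in bond order, and N8-C2 stands at 29% of its change in bond order. At the transition state of the substituted carbon at nitrogen path, N8-C2 and O5-C1 are about equally far along.

Then the substituted carbon at oxygen path. Its optimised structure shows O5-C2 at 2.23 Å and N8-C1 at 1.99 Å at the transition state of the substituted carbon at oxygen path. O5-C2 stands at 21% of its change in bond order, and N8-C1 stands at 31% of its change in bond order.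

For the position of the saddle point along the way from alkyne to ring, the transition state is early in both paths.

Now back to the two barriers as a pair. The barrier in electronic energy above the separated molecules at ωB97M-V/def2-TZVP//B3LYP-D3(BJ)/def2-SVP in the gas phase of the substituted carbon at nitrogen path lies 1.3 kcal/mol above that of the substituted carbon at oxygen path, and the substituted carbon at oxygen path is favoured over the substituted carbon at nitrogen path, of the paths computed.

For the finished rings, the reaction energy in electronic energy between the separate, relaxed molecules of the two sides at ωB97M-V/def2-TZVP//B3LYP-D3(BJ)/def2-SVP in the gas phase on the substituted carbon at oxygen path, -46.8 kcal/mol, is lower than that on the substituted carbon at nitrogen path, -45.5 kcal/mol.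

Last stands the pair of barriers from the method behind the geometries: the barrier in electronic energy above the separated molecules at B3LYP-D3(BJ)/def2-SVP in the gas phase on the substituted carbon at oxygen path, 22.8 kcal/mol, is lower than that on the substituted carbon at nitrogen path, 24.7 kcal/mol.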